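`c1ccc(-[n:7]2[n:2][n:6][c:5](-c3ccccn3)[n:1]2)cc1`

The bonds that have to be broken are C5-N6 and N7-N2, and the reaction as drawn is `c1ccc(-[n:7]2[n:2][n:6][c:5](-c3ccccn3)[n:1]2)cc1>>c1ccc([N-:7][N+:1]#[C:5]c2ccccn2)cc1.[N:2]#[N:6]`. As drawn, from left to right, this step is a loss of dinitrogen from a 2-substituted tetrazole to a nitrile imine.

The reactant, `c1ccc(-[n:7]2[n:2][n:6][c:5](-c3ccccn3)[n:1]2)cc1`, holds a five-membered ring of four nitrogens and one carbon, in the order N7, N2, N6, C5, N1 and back to N7. A phenyl group stands on N7. A pyridine ring stands on C5, attached through the carbon next to the pyridine nitrogen. N2 and N6 are neighbours in the ring, and the two broken bonds lie on either side of that pair. The pair leaves as `[N:2]#[N:6]`, with N2-N6 drawn as a triple bond and each of the two atoms bonded to the other alone. The remaining ring atoms make up the open chain of the other product, `c1ccc([N-:7][N+:1]#[C:5]c2ccccn2)cc1`. In that chain, N7 has two neighbours, the phenyl carbon and N1, and bears a formal negative charge. N1 has two neighbours, N7 and C5, and bears a formal positive charge. C5 has two neighbours, N1 and the pyridine carbon, where the reactant gives it three, and C5-N1 is drawn as a triple bond. The reactant is drawn with no formal charges.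

A barrier is counted from the reactant at its lowest located minimum; barriers are told in electronic energy, at B3LYP-D3(BJ)/def2-SVP; the structures are the gas-phase ones throughout, and a solvent model is laid on them in single-point calculations. In the gas phase this step's barrier is 38.3 kcal/mol; in a conductor-like polarizable continuum model of acetonitrile it is 40.6 kcal/mol; that makes a shift of +2.3 kcal/mol. Across the 274 steps counted in this class, the median shift of the barrier is +3.0 kcal/mol; eight of ten lie between +1.0 kcal/mol and +3.6 kcal/mol; this step belongs to those counted and lies within that span. When a further step of the class is taken up, the barrier in the conductor-like model of acetonitrile is estimated as the one in the gas phase plus 3.0 kcal/mol; the margin that goes with the estimate is 2.0 kcal/mol, the farthest that the span runs from its median; what the margin covers is the shift's spread among the counted steps, not a model's error; at 2.0 kcal/mol the margin is over half of the median's 3.0 kcal/mol: the rule says which way the barrier shifts rather than how far. With this step's own numbers the rule reads 38.3 kcal/mol plus 3.0 kcal/mol, or 41.3 kcal/mol, and the calculation in the conductor-like model of acetonitrile has 40.6 kcal/mol; the two lie 0.7 kcal/mol apart, inside the margin; the barrier in the gas phase, left as it is, lies 2.3 kcal/mol from the value computed in the conductor-like model of acetonitrile.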